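Which bonds change in each of the two reactions drawn below, and what does the calculation find for each on the way from the reactant to its saddle point?

The first reaction is `C[C:11]1=[C:5](N)[NH:12][C:1]1=O>>C[C:11](=[C:1]=O)[C:5](=[NH2+])[NH-:12]`. N12-C1 breaks, and it is the one bond of the drawing that does; nothing is joined that was apart at the start. C1-C11 rises to a double bond and C5-C11 drops to a single bond. The reactant is a four-membered ring made of three carbons and one nitrogen, a cyclic amide or lactam. Going round it, C11 bears a methyl group, C5 bears an amino group, N12 bears one hydrogen, and C1 bears the carbonyl oxygen. C11 and C5 are drawn with a double bond between them, and N12 links C5 to the carbonyl carbon C1. With the ring open, the product is a chain. At one end stands a ketene: the oxygen, C1 and C11 are joined by two double bonds in a row, and C11 keeps its methyl group. The other neighbour of C11 is C5, which now carries two nitrogens of different kinds. The nitrogen that was the amino group is drawn doubly bonded to C5, with two hydrogens and a formal positive charge. N12 is drawn singly bonded to C5, with its one hydrogen and a formal negative charge. New at the end are the ketene and the two formal charges; gone is the ring. Every hydrogen stays on the atom that held it at the start.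

The second reaction is `[H]/[N:14]=[C:2](N)/[CH:7]=[C:4](/C#C)[NH2:8]>>[H]/[N:8]=[C:4](\C#C)[CH:7]=[C:2](N)[NH2:14]`. N14-H8 forms and N8-H8 breaks: one hydrogen, H8, changes its nitrogen. C4-N8 rises to a double bond, C4-C7 drops to a single bond, and C2-N14 drops to a single bond. The reactant is an open chain that runs over five atoms from nitrogen to nitrogen: N14, C2, C7, C4, N8. N14 is an imine nitrogen with one hydrogen, doubly bonded to C2, and C2 also bears an amino group. C7 bears one hydrogen and is doubly bonded to C4. C4 bears an ethynyl group and the amino nitrogen N8, one of whose two hydrogens is H8. In the product the two ends have exchanged their roles. N8 is now the imine nitrogen with one hydrogen, C7 is drawn doubly bonded to C2, and C2 bears two amino groups, the old one and the one made of N14 with the former H8. The ethynyl group on C4 is drawn the same on both sides. New at the end are the imine at C4 and a carbon with two amino groups; gone are the imine at C2 and the amino group on C4. No formal charge is drawn on either side.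

Read off the drawings, the two reactions are alike in several points. Each starts from a molecule with a carbon-carbon double bond that carries nitrogen, each has an amino group whose hydrogens stay where they are, each moves double bonds along a short run of atoms, and in each one bond to a nitrogen is given up. They are unlike in many others. The first reaction has a ring and an oxygen, the second has neither. The first ends with two formal charges, the second with none. The second has an ethynyl group and makes a new bond, the first does neither. The atom that leaves its nitrogen is a carbon in the first reaction and a hydrogen in the second.

The bonds to hydrogen are counted off the drawings. The lactam has three in the methyl group, two in the amino group and one on N12, six in all. The open chain of the second reaction has one on N14, two in the amino group on C2, one on C7, two on N8 and one at the end of the ethynyl group, seven in all.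

Set side by side, in the second reaction a hydrogen is among the atoms whose bonds form or break, in the first reaction none is; both start from one molecule and end as one. Each barrier is counted from the minimum at the reactant end of the path; all stand at ωB97M-V/def2-TZVP on geometries from B3LYP-D3(BJ)/def2-SVP in the gas phase. Temperature 298.15 K; zero-point and thermal terms from a frequency calculation at B3LYP-D3(BJ)/def2-SVP. The first reaction's barrier in kcal/mol: electronic energy 9.6; with zero-point energy 8.2; enthalpy 8.3; free energy (harmonic, 1 atm) 8.1; free energy (low modes after Grimme, 1 M) 8.1. The second reaction's barrier in kcal/mol: electronic energy 8.4; with zero-point energy 5.9; enthalpy 5.4; free energy (harmonic, 1 atm) 6.4; free energy (low modes after Grimme, 1 M) 6.3. A move of the standard state from 1 atm to 1 M changes neither free-energy barrier: one species goes in and one saddle point comes out in each reaction. Apart from the standard state, the last step moves the first reaction's barrier by about -0.1 and the second's by about -0.1 kcal/mol: the low modes' treatment after Grimme.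

Between the ring opening and the hydrogen shift, counted as the first reaction's barrier less the second's, the gap is +1.2 kcal/mol in electronic energy and +1.8 kcal/mol in free energy (low modes after Grimme, 1 M): it has moved by no more than 1.0 kcal/mol. For the opening of the four-membered lactam, the calculation finds that the first reaction's zero-point step, -1.4 kcal/mol, lies between the first and the last tenth of the 2,894 reactions from one molecule with no hydrogen among the atoms whose bonds form or break, whose changing bonds close a ring of four: median -1.9, first and last tenth -3.3 and -0.8 kcal/mol. Where H8 passes from N8 to N14, the second reaction's zero-point step, -2.5 kcal/mol, lies at the last tenth of the 276 reactions from one molecule, where a hydrogen goes from nitrogen to nitrogen: median -3.5, first and last tenth -4.4 and -2.5 kcal/mol. In the computed pair of lactam and open chain, zero-point energy shifts the second reaction's barrier by -2.5 and the first reaction's by -1.4 kcal/mol; 1.1 kcal/mol lies between the two steps, and the lower one is the second reaction's. Among the bonds to hydrogen counted off the drawings stands N8-H8, which breaks; above 2,500 cm-1 the first reaction has six modes in the reactant and six at the saddle point, the second seven and six; in both the first count equals the number of bonds to hydrogen atoms; the second reaction has one such mode fewer at its saddle point and one bond to hydrogen that breaks, N8-H8; the first reaction has none fewer and none that breaks. Computed for both molecules, the modes above 2,500 cm-1 move the first reaction's barrier by +0.1 and the second's by -4.6 kcal/mol: the second reaction's part is the lower by 4.7 kcal/mol; all other modes together move the first's by -1.5 and the second's by +2.1 kcal/mol. Lactam opening and hydrogen shift form a pair where, as in 79 of 100 pairs of this kind, the reaction with a hydrogen among the atoms whose bonds form or break has the lower zero-point step. The modes above 2,500 cm-1 are the stretches of the bonds to hydrogen; in the second reaction the hydrogen whose bond breaks has no such stretch at the saddle point, and that stretch's zero-point energy comes off the barrier.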